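Here is the molecule behind your one-line question: `COc1c[cH:7][c:8]([O:9][CH3:3])[c:4](-[c:12]2[c:5]([F:2])ccc3c(N)c(C(=O)NC4CCC4)n[n:11][c:6]32)[cH:1]1`. How much energy does it take to carry one half of it past the other? Let us walk along the drawing and find the moving part. Begin at the cyclobutyl ring at the far end, whose ring carbon holds the amide nitrogen. Follow that nitrogen to the amide carbonyl, which sits on a ring containing N11 and its neighbouring nitrogen. The carbon next door in that ring carries the amino group. This ring is fused to a benzene ring, and C6 is one of the fusion carbons, bonded directly to N11. Step from C6 to C12, then across to C4, which belongs to the dimethoxyphenyl ring. The bond C4-C12 is the moving part, the single link between the two ring systems. What happens here is a biaryl-type turn through the plane. Next to the axis, C8 bears a methoxy group, C1 bears a hydrogen, C5 bears a fluorine and C6 belongs to a fused ring. The neural network potential OrbMol v2 gave energies and structures. At the top C8 faces C6 and C1 faces C5.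

The forecaster, who saw only the drawing and the motion, found compact neighbours around the axis, with no large alkyl group or peri hydrogen, and pictured a clearly twisted start that stopped short of perpendicular. The forecaster reasoned that the lone pairs on O9 and N11, along with the fluorine, held the rings apart, while residual conjugation kept the twist from going all the way. On this path, H1 against F2 seemed a mild contact, perhaps even faintly attractive, whereas O9 pressed against N11 looked costly, with two electron-rich atoms forced together. The forecaster let the methyl C3 point away, and allowed the methoxy group to rotate and the rings to splay outward at C4 and C12, with the stiffer fused ring giving less. The conjugation regained in the flat form counted as a partial refund, and the forecaster settled on a middling barrier, well under that of heavily hindered biaryls. The amine and amide were set aside as too far away to matter.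

Now follow the calculation along the path. The twist of one ring against the other is about 60° at the outset, 11° at the top and about 70° at the finish. The guess for the twist at the start, 59°, lay about 1° too narrow. At the outset C4-C12 is 1.48 Å, at the top 1.52 Å, at the finish 1.49 Å. C8-O9 turns as well on the way. The torsion angle C8-C4-C12-C5 measures 175° at the top. Where C8 passes C6, the nearest approach is O9···N11 at 2.53 Å. At the top, where C1 meets C5, H1···F2 is down to 1.92 Å.

Barriers count from the first minimum, in gas-phase electronic energy. The answer to your question is that the path passes through a saddle point 26.3 kcal/mol above the start. The path was followed from one initial conformer. The guess of 12.0 kcal/mol for the barrier proved 14.3 kcal/mol too low. The potential approximates ωB97M-V with def2-TZVPD. The second minimum sits 2.0 kcal/mol above the first, which leaves 24.3 kcal/mol for the reverse step. Only this passage was computed, not the one that brings C8 past C5.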